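A: Take the step as drawn: `C[S@@:2]([CH2:7][CH3:1])=[N:9]S(=O)(=O)c1ccc(Br)cc1>>[CH2:1]=[CH2:7].C[S:2][NH:9]S(=O)(=O)c1ccc(Br)cc1`. On the left, S2 carries a methyl group and an ethyl group. C7 is the ethyl carbon bonded to sulfur, and C1 is the methyl end that holds H1. N9 stands double-bonded to S2 and carries a sulfonyl group with a bromophenyl ring.

B: Which bonds have to change to reach the right-hand side?

A: H1-C1 breaks, H1-N9 forms and C7-S2 breaks. C1-C7 rises to a double bond, and S2-N9 drops to a single bond. That leaves `C=C` and `CSNS(=O)(=O)c1ccc(Br)cc1`.

B: What do we call that?

A: As drawn, from left to right, this step is a syn elimination of a sulfilimine over five centres, the nitrogen taking the beta hydrogen, giving an alkene and a sulfenamide.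

B: Where do the geometries come from?

A: The saddle point and the minima on both sides were optimised at B3LYP-D3(BJ)/def2-SVP. The levels B3LYP/6-31G(d) and PBE0-D3(BJ)/def2-SVP are single points on those geometries.

B: Then two things are open. What does each of those levels do to the barrier, and how high is the barrier at each one?

A: The energies need their convention: the level is B3LYP-D3(BJ)/def2-SVP in the gas phase and the energies are given in electronic energy, unless something else is named; a barrier is counted from the reactant at its lowest located minimum. Now the two levels in turn. In the calculation, going from B3LYP-D3(BJ)/def2-SVP to B3LYP/6-31G(d)//B3LYP-D3(BJ)/def2-SVP, in electronic energy in the gas phase, raises the barrier, counted from the reactant at its lowest located minimum, by 3.6 kcal/mol.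

B: And the other single-point level?

A: Computed on the same structures, going from B3LYP-D3(BJ)/def2-SVP to PBE0-D3(BJ)/def2-SVP//B3LYP-D3(BJ)/def2-SVP, in electronic energy in the gas phase, raises the barrier, counted from the reactant at its lowest located minimum, by 2.4 kcal/mol.

B: What are the barriers themselves?

A: As computed, on the geometries optimised at B3LYP-D3(BJ)/def2-SVP, the saddle point's and those of the minima on both sides, the barrier in electronic energy above the reactant at its lowest located minimum in the gas phase comes to 23.1 kcal/mol at B3LYP-D3(BJ)/def2-SVP, 26.7 kcal/mol at B3LYP/6-31G(d) and 25.5 kcal/mol at PBE0-D3(BJ)/def2-SVP.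

B: What about the two ends of the step, with the alkene and the sulfenamide apart from each other?

A: For the reactant against the two products, the calculation has a reaction energy of 0.8 kcal/mol in electronic energy between the separate, relaxed molecules of the two sides at B3LYP-D3(BJ)/def2-SVP in the gas phase. Next comes a reaction energy of -1.0 kcal/mol in electronic energy between the separate, relaxed molecules of the two sides at B3LYP/6-31G(d)//B3LYP-D3(BJ)/def2-SVP in the gas phase. Then comes a reaction energy of 6.0 kcal/mol in electronic energy between the separate, relaxed molecules of the two sides at PBE0-D3(BJ)/def2-SVP//B3LYP-D3(BJ)/def2-SVP in the gas phase. Outside that comparison, ωB97M-V/def2-TZVP, which benchmarks usually find more accurate, gives this step a barrier of 35.5 kcal/mol and a reaction energy of +6.9 kcal/mol on the same geometries.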